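When you say "the barrier" for this ring losing carbon dioxide, which number do you mean?

Good question, and the answer takes a patient walk, so start with the drawing, `C[C@:2]1(C2OCCO2)[CH2:5][C:7](=O)[O:1]1`. It holds a four-membered ring with one oxygen in it. The atoms of that ring are C2, C5, C7 and O1. C7 carries the carbonyl oxygen, and C5 is a methylene between C2 and C7. O1 links C7 back to C2. The other ring in the molecule is five-membered and has two oxygens. It hangs on C2, beside a methyl group.

Now compare the drawing with the products. Two bonds break: C5-C7 and C2-O1. C5-C2 rises to a double bond, which gives `C=C(C)C1OCCO1`. O1-C7 rises to a double bond, which gives `O=C=O`. One saddle point lies between the reactant and these two products. How high is it? And does its height stay the same number from one kind of energy to the next?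

Let us take one kind of energy at a time, always for this same saddle point and this same reactant. What follows is electronic energy at ωB97M-V/def2-TZVP on geometries from B3LYP-D3(BJ)/def2-SVP in the gas phase wherever nothing else is named, with each barrier counted from the reactant at its lowest located minimum. For the step as drawn, the calculation gives a barrier in electronic energy above the reactant at its lowest located minimum at ωB97M-V/def2-TZVP//B3LYP-D3(BJ)/def2-SVP in the gas phase that comes to 40.1 kcal/mol.

The next stop brings in the vibrations. Zero-point energy is the vibrational energy that a molecule keeps even in its lowest vibrational state. With this term included, the step has a barrier in electronic energy with zero-point energy above the reactant at its lowest located minimum at ωB97M-V/def2-TZVP//B3LYP-D3(BJ)/def2-SVP in the gas phase that comes to 37.5 kcal/mol. Seen as a shift, going from electronic energy to electronic energy with zero-point energy at B3LYP-D3(BJ)/def2-SVP in the gas phase lowers the barrier, counted from the reactant at its lowest located minimum, by 2.6 kcal/mol.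

Enthalpy is the following stop, and there the step has a barrier in enthalpy above the reactant at its lowest located minimum at ωB97M-V/def2-TZVP//B3LYP-D3(BJ)/def2-SVP in the gas phase that comes to 37.9 kcal/mol. Seen as a shift, going from electronic energy to enthalpy at B3LYP-D3(BJ)/def2-SVP in the gas phase lowers the barrier, counted from the reactant at its lowest located minimum, by 2.2 kcal/mol.

Then comes free energy, the kind most often quoted to students, and for it the calculation has a barrier in free energy (harmonic, 1 atm) above the reactant at its lowest located minimum at ωB97M-V/def2-TZVP//B3LYP-D3(BJ)/def2-SVP in the gas phase that comes to 36.9 kcal/mol. Seen as a shift, going from electronic energy to free energy (harmonic, 1 atm) at B3LYP-D3(BJ)/def2-SVP in the gas phase lowers the barrier, counted from the reactant at its lowest located minimum, by 3.2 kcal/mol.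

Two choices inside free energy remain. The first is the treatment of the low modes, and with the Grimme treatment the step has a barrier in free energy (low modes after Grimme, 1 atm) above the reactant at its lowest located minimum at ωB97M-V/def2-TZVP//B3LYP-D3(BJ)/def2-SVP in the gas phase that comes to 37.0 kcal/mol. The second is the standard state. With harmonic modes, the step then has a barrier in free energy (harmonic, 1 M) above the reactant at its lowest located minimum at ωB97M-V/def2-TZVP//B3LYP-D3(BJ)/def2-SVP in the gas phase that comes to 36.9 kcal/mol. With the Grimme treatment, it has a barrier in free energy (low modes after Grimme, 1 M) above the reactant at its lowest located minimum at ωB97M-V/def2-TZVP//B3LYP-D3(BJ)/def2-SVP in the gas phase that comes to 37.0 kcal/mol.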